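Let's start with the step as drawn: `COC(=O)C[N+:4](=[CH2:7])[O-:8].Brc1ccc([C:2]#[CH:5])cc1>>COC(=O)C[N:4]1[CH2:7][CH:5]=[C:2](c2ccc(Br)cc2)[O:8]1`. What sits on the reacting atoms? N4 carries a methylene group that leads on to the ester group, and N4 is also joined to C7, a methylene end, and to O8. The formal charges are plus on N4 and minus on O8. In the other molecule, C2 carries the bromophenyl group, and C5, at the far end of the triple bond, carries a hydrogen.

Which bonds have to form? C7-C5 forms and O8-C2 forms, and the product holds a five-membered ring of N4, C7, C5, C2 and O8. C7-N4 drops to a single bond, and C5-C2 is drawn triple on the left and double on the right. As drawn, from left to right, this step is a 1,3-dipolar cycloaddition of a nitrone to an alkyne. At the saddle point, the reacting atoms form a ring of five atoms.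

The saddle point and the minima on both sides were optimised at B3LYP-D3(BJ)/def2-SVP, and every other level you will meet today is a single point on those geometries. So two questions are open. How high is the barrier, and how far does the number differ from level to level?

The setting, unless another is named: electronic energy, B3LYP-D3(BJ)/def2-SVP, the gas phase, with a barrier measured from the separated molecules. What does the geometry's own level give? The calculation arrives at a 2.9 kcal/mol barrier at B3LYP-D3(BJ)/def2-SVP in the gas phase, in electronic energy, above the separated molecules. The step as a whole comes to a -56.4 kcal/mol reaction energy at B3LYP-D3(BJ)/def2-SVP in the gas phase, in electronic energy, between the separate, relaxed molecules of the two sides.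

Now take the levels one at a time, and begin with B3LYP-D3(BJ)/def2-TZVP. Here you find an 8.5 kcal/mol barrier at B3LYP-D3(BJ)/def2-TZVP//B3LYP-D3(BJ)/def2-SVP in the gas phase, in electronic energy, above the separated molecules. The step as a whole stands at a -47.5 kcal/mol reaction energy at B3LYP-D3(BJ)/def2-TZVP//B3LYP-D3(BJ)/def2-SVP in the gas phase, in electronic energy, between the separate, relaxed molecules of the two sides. And the shift? From B3LYP-D3(BJ)/def2-SVP to B3LYP-D3(BJ)/def2-TZVP//B3LYP-D3(BJ)/def2-SVP the barrier, counted from the separated molecules, rises by 5.6 kcal/mol; both barriers are in electronic energy in the gas phase.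

What about PBE0-D3(BJ)/def2-SVP? This single point yields a 2.2 kcal/mol barrier at PBE0-D3(BJ)/def2-SVP//B3LYP-D3(BJ)/def2-SVP in the gas phase, in electronic energy, above the separated molecules. For the whole step, you read a -63.8 kcal/mol reaction energy at PBE0-D3(BJ)/def2-SVP//B3LYP-D3(BJ)/def2-SVP in the gas phase, in electronic energy, between the separate, relaxed molecules of the two sides. From B3LYP-D3(BJ)/def2-SVP to PBE0-D3(BJ)/def2-SVP//B3LYP-D3(BJ)/def2-SVP the barrier, counted from the separated molecules, moves by 0.7 kcal/mol: the two values count as about the same; both barriers are in electronic energy in the gas phase.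

One level remains, ωB97M-V/def2-TZVP. Its single point comes to a 9.2 kcal/mol barrier at ωB97M-V/def2-TZVP//B3LYP-D3(BJ)/def2-SVP in the gas phase, in electronic energy, above the separated molecules. The whole step stands at a -55.9 kcal/mol reaction energy at ωB97M-V/def2-TZVP//B3LYP-D3(BJ)/def2-SVP in the gas phase, in electronic energy, between the separate, relaxed molecules of the two sides. From B3LYP-D3(BJ)/def2-SVP to ωB97M-V/def2-TZVP//B3LYP-D3(BJ)/def2-SVP the barrier, counted from the separated molecules, rises by 6.3 kcal/mol; both barriers are in electronic energy in the gas phase.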